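Made and broken in `C=[CH:2][O:9][CH:7]=[CH2:1]>>C=[CH:2][CH2:1][CH:7]=[O:9]`: C2-C1 is the new bond, and C2-O9 is the bond that is lost. A class here gathers steps in which the same bonds change; in this step a carbon-carbon bond forms, a carbon-oxygen bond breaks, a carbon-oxygen single bond becomes a double bond and a carbon-carbon double bond becomes a single bond; its fellow members are steps that start from one molecule, from a public data set, recomputed here. For the class it counts which bonds change and which of them share an atom, nothing else in the molecule; no member has more than 10 non-hydrogen atoms. The reactant is divinyl ether, an open chain with O9 bearing two vinyl groups. On one side O9 is bonded to C2, which carries one hydrogen and a double bond to an unlabelled terminal methylene carbon. On the other side O9 is bonded to C7, which carries one hydrogen and a double bond to C1, a methylene end with two hydrogens. The reacting atoms run along the chain as C2, O9, C7, C1, and the two ends of that run are the atoms that join. C7-O9 rises to a double bond and C7-C1 drops to a single bond. At the saddle point C2, O9, C7 and C1 form a ring of four atoms. The product is an aldehyde with a vinyl group at the end of its carbon chain. New in it are the carbonyl at C7, which bears one hydrogen and O9 as its oxygen, and the methylene carbon C1, now bonded to C7 and to C2. O9 now bears C7 alone, and C2 bears C1 in place of O9. Measured from the minimum at the reactant end of the path, the two barriers share one level, B3LYP-D3(BJ)/def2-SVP in the gas phase, which also gave geometries and harmonic frequencies; in this class one molecule passes through the saddle point. A barrier with zero-point energy is the electronic barrier plus the change in the energy that vibrations retain at absolute zero. The electronic barrier of this step, 76.5 kcal/mol, becomes 73.4 kcal/mol with zero-point energy: the correction amounts to -3.1 kcal/mol. 79 of this class's steps give a median correction of -2.3 kcal/mol; their middle four fifths span -3.1 kcal/mol to -1.4 kcal/mol; the step told here lies at the lower end of that range. Taking 2.3 kcal/mol off the electronic barrier of each of these steps gave the one with zero-point energy to within 0.9 kcal/mol in at least four cases in five: the margin to keep. For this step the median correction gives 74.2 kcal/mol, the computed barrier 73.4 kcal/mol: a gap of 0.8 kcal/mol, inside the margin.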